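`C[SiH:7](C)[C:2](c1cccnc1)=[O:8]`

Bonds to make and break, by label: Si7-O8 and Si7-C2, in `C[SiH:7](C)[C:2](c1cccnc1)=[O:8]>>C[SiH:7](C)[O:8][C:2]c1cccnc1`.

As drawn, from left to right, this step is a 1,2-shift of silicon from carbon to oxygen in an acylsilane.

Left side to begin with. The reactant is one uncharged molecule with a carbonyl at its centre: C2 is the carbonyl carbon and O8 the carbonyl oxygen, terminal, bonded to nothing but C2. Si7 carries two methyl groups and one hydrogen, and its fourth bond is the one to C2. The remaining substituent on C2 is a pyridine ring, six-membered with one nitrogen, attached through a ring carbon that sits one atom away from that nitrogen.

Now the right side, an isomer of the reactant. Si7-O8 forms and Si7-C2 breaks. The atom that silicon ends up on, O8, is the direct neighbour of the atom it starts on, C2. C2-O8 drops to a single bond. O8 now bridges Si7 and C2, and it is no longer terminal. C2 is drawn with two bonds and no hydrogen, and with no formal charge on it: a carbene carbon. Nothing on the right side carries a formal charge either.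

Geometries, harmonic frequencies and energies are all computed at B3LYP-D3(BJ)/def2-SVP in the gas phase; throughout this class one molecule becomes another; both reaction energies are differences between the reactant and the product, each at its lowest located minimum, product side less reactant side; each species counts as an ideal gas at 1 atm, 298.15 K.

The electronic reaction energy of this step, 30.8 kcal/mol, becomes 29.8 kcal/mol in free energy: the correction amounts to -1.0 kcal/mol.

-0.3 kcal/mol is the entropy term by itself: with the count of molecules unchanged, translation carries over and rotation nearly so; zero-point energy and thermal enthalpy make up the other -0.7 kcal/mol of the correction.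

Over all 14,077 computed steps in which one molecule becomes another, whatever their class, none larger than 26 non-hydrogen atoms, the median of the corrections is 0.0 kcal/mol and four in five fall between -1.7 kcal/mol and +2.8 kcal/mol; without a class to go by, the estimate is the electronic reaction energy itself, give or take 2.8 kcal/mol.

Within the class, over 105 counted steps, the correction has its median at -0.8 kcal/mol; -1.5 kcal/mol to -0.1 kcal/mol holds four of five; this step lies inside that range.

The class's rule gives a further step's reaction energy in free energy as its electronic reaction energy less 0.8 kcal/mol, give or take 0.7 kcal/mol (how far that range reaches from its median); what the margin covers is the correction's spread, not the error of a reaction energy.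

Worked on this step, the rule by the count of molecules keeps 30.8 kcal/mol; computed: 29.8 kcal/mol; 1.0 kcal/mol apart, inside the count's margin of 2.8 kcal/mol.

The class's rule yields 30.8 kcal/mol less 0.8 kcal/mol, that is 30.0 kcal/mol, and leaves 0.2 kcal/mol to the computed 29.8 kcal/mol: inside the class's margin of 0.7 kcal/mol; of the two the class's rule lands nearer.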